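Notes for later, on a ketone carbon leaving a ring. The reaction as drawn: `COc1cccc([C:9]2=[C:5](C)[CH2:6][C:4](=[O:1])[CH2:2]2)c1>>COc1cccc([C:9]([C:5](C)=[CH2:6])=[CH2:2])c1.[C-:4]#[O+:1]`. C9 carries the aryl ring, a benzene ring with a methoxy group meta to the point of attachment. C5, the double-bond partner of C9, carries a methyl group. C2 is a methylene group bonded to C9, and C6 is a methylene group bonded to C5. Both methylene groups are bonded to the ketone carbon C4, which carries O1. The reactant is a ring of five carbons holding one alkene and one ketone. C4 has no direct bond to C9 or C5.

Now across the arrow. The right side has two species: carbon monoxide and an open-chain diene. Carbon monoxide holds C4 and O1 and nothing else, so the ketone carbon has lost both of its ring bonds: C6-C4 breaks and C2-C4 breaks in the same step. No new sigma bond is drawn anywhere. The four carbons left behind stay in a chain, C2 to C9 to C5 to C6. C6-C5 rises to a double bond, C9-C2 rises to a double bond, and C5-C9 drops to a single bond. C2 and C6 end up as the terminal carbons of the diene, each still with its two hydrogens, so no hydrogen changes its carbon. The aryl ring stays on C9 and the methyl group stays on C5. C4-O1 is drawn double in the ketone and triple in carbon monoxide, with a formal charge on each atom. Both sides of the arrow are neutral overall.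

How high is the saddle point between these two ends?

Each number in a solvent rests on single points at the gas-phase geometries, in electronic energy at B3LYP-D3(BJ)/def2-SVP, and is set against the gas phase; the barrier is counted from the minimum at the reactant end of the path; up to 0.5 kcal/mol counts as about the same. The calculation finds a barrier of 56.2 kcal/mol in the gas phase. In acetonitrile the conductor-like model raises the barrier by 2.4 kcal/mol and SMD raises it by 4.5 kcal/mol. In toluene the conductor-like model raises the barrier by 1.3 kcal/mol and SMD raises it by 3.6 kcal/mol. In the conductor-like model the barrier comes out 1.1 kcal/mol higher in acetonitrile than in toluene. By charge is meant the IAO charge. The labelled atoms are the ketone carbon C4 and its oxygen O1, the methylene carbons C2 and C6, and the alkene carbons C5 and C9: C6-C4 and C2-C4 break, C6-C5 rises to a double bond, C9-C2 rises to a double bond, C5-C9 drops to a single bond, and C4-O1 goes from drawn double to drawn triple. The labelled atoms bear 0.39 e less charge, whatever its sign, at the transition state than at the reactant end of the path. Of every 100 steps computed alike whose labelled atoms bear over 0.10 e less charge, signs aside, at the transition state, acetonitrile in the conductor-like model lowers the barrier in 31, leaves it about the same in 35 and raises it in 34: this step is one of the 34 with the higher barrier; in SMD acetonitrile raises this step's barrier.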